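What sits on and next to the reacting atoms of `COC(=O)[C:5](C#N)=[N+:8]=[N-:7].C/[N:6]=[CH:9]/CC(F)F>>COC(=O)[C@@:5]1(C#N)[N:8]=[N:7][N:6](C)[C@@H:9]1CC(F)F`? As drawn, from left to right, this step is a 1,3-dipolar cycloaddition of a diazo compound to an imine.

Start with the diazo compound. C5, the carbon of the diazo group, carries no hydrogen. Its two substituents are a methyl ester and a cyano group, each attached through its own carbon. Beyond C5 stand N8, with the formal plus charge, and the terminal N7, with the formal minus charge.

And the imine? C9 is doubly bonded to N6, and N6 carries a methyl group. C9 carries one hydrogen and a two-carbon chain: a methylene group next to C9, then a carbon bearing two fluorines and one hydrogen. The fluorines stand two bonds from C9, and neither sits on a reacting atom.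

Which atoms of one molecule meet which atoms of the other? C5 meets C9, and N7 meets N6. The two bonds that form are C5-C9 and N7-N6.

What becomes of the bonds already present? C5-N8 drops to a single bond, and C9-N6 drops to a single bond. N8 and N7 are joined by a double bond in both drawings, and the product carries neither formal charge.

What is new in the product? It has a five-membered ring of three nitrogens in a row and two carbons. C5 now bears the ester, the cyano group, N8 and C9. C9 bears its hydrogen, the chain, N6 and C5. N6 bears the methyl group, N7 and C9. C5 and C9 are stereocentres, each with its configuration as drawn.

Geometries from B3LYP-D3(BJ)/def2-SVP; on them electronic energies in the gas phase, barriers from the separated molecules. The barrier of this step: 20.5 kcal/mol at B3LYP-D3(BJ)/def2-SVP; 24.9 kcal/mol at ωB97M-V/def2-TZVP; the move, +4.4 kcal/mol. For that change the class's median is +3.1 kcal/mol over 61 steps computed alike; eight of ten lie between +2.0 kcal/mol and +4.2 kcal/mol; this step lies over the upper end of that span. What to allow for on a next step of this class computed alike: 1.1 kcal/mol around the barrier at B3LYP-D3(BJ)/def2-SVP with the class's median added, as in eight of ten or more of these steps. For this step the sum did not come within the allowance: 23.6 kcal/mol, 1.3 kcal/mol from its barrier at ωB97M-V/def2-TZVP; with nothing added the two barriers lie 4.4 kcal/mol apart; this step is itself among the 61 steps counted.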